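Notes to self. Drawn rings first: `C[c:7]1[n:4][n:6](-c2ccc(Cl)cc2)[c:8](=O)[o:2]1` and `C[c:7]1[n:4][n:6](-c2c(F)c(F)c(F)c(F)c2F)[c:8](=O)[o:2]1`. Each is a five-membered ring of C7, N4, N6, C8 and O2, with a methyl group on C7, an exocyclic carbonyl oxygen on C8, and an aryl ring bonded straight to N6. That aryl ring is the one thing that varies: a 4-chlorophenyl group in one member, a pentafluorophenyl group in the other. The change sits right on a reacting atom: N6 holds the aryl ring, and N6-C8 breaks.

The reaction as drawn for the 4-chlorophenyl member: `C[c:7]1[n:4][n:6](-c2ccc(Cl)cc2)[c:8](=O)[o:2]1>>C[C:7]#[N+:4][N-:6]c1ccc(Cl)cc1.O=[C:8]=[O:2]`. C7-O2 breaks and N6-C8 breaks. C8 and O2 leave with the carbonyl oxygen as carbon dioxide. C7, N4 and N6 stay behind as an open chain, formally positive at N4 and formally negative at N6, with the aryl ring on that negative end.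

The forecaster reasoned that negative charge would accumulate on N6 as the ring opened. It expected the transition state to look like the products, with both bonds stretched and the charge largely developed. It thought the five fluorines of the pentafluorophenyl group would stabilize that charge strongly by induction. It expected the 4-chlorophenyl group to stabilize it much less. The forecaster reasoned that the twist of the pentafluorophenyl ring would take back part of that advantage. It expected the pentafluorophenyl member to have the lower barrier, and it guessed how wide the gap would be.

What follows is electronic energy at ωB97M-V/def2-TZVP on geometries from B3LYP-D3(BJ)/def2-SVP in the gas phase wherever nothing else is named, with each barrier counted from the reactant at its lowest located minimum. The blind forecast that the pentafluorophenyl member would have the lower barrier holds: the barrier in electronic energy above the reactant at its lowest located minimum at ωB97M-V/def2-TZVP//B3LYP-D3(BJ)/def2-SVP in the gas phase for the pentafluorophenyl member, 56.4 kcal/mol, is lower than that for the 4-chlorophenyl member, 59.8 kcal/mol. On the width of the gap, the blind forecast of 2.5 kcal/mol for the gap by which the pentafluorophenyl member would lie below the other, both barriers taken in electronic energy above the reactant at its lowest located minimum at ωB97M-V/def2-TZVP//B3LYP-D3(BJ)/def2-SVP in the gas phase, came out 0.9 kcal/mol too small, which counts as a hit. Going across the pair, the barrier in electronic energy above the reactant at its lowest located minimum at ωB97M-V/def2-TZVP//B3LYP-D3(BJ)/def2-SVP in the gas phase of the pentafluorophenyl member lies 3.4 kcal/mol below that of the 4-chlorophenyl member.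

Now the two transition states. The bond orders are of Wiberg's kind, in the IAO basis, at B3LYP-D3(BJ)/def2-SVP. The aryl ring sits on N6, and the bond to ask about is N6-C8, then C7-O2. Bond by bond across the pair, the two members are about the same in the C7-O2 distance, the N6-C8 distance, the share of its change in bond order that C7-O2 has made and the share of its change in bond order that N6-C8 has made, all at the transition state. Each member on its own: at the transition state of the 4-chlorophenyl member, N6-C8 is less advanced than C7-O2. Now the pentafluorophenyl ring: at the transition state of the pentafluorophenyl member, C7-O2 is further along than N6-C8. On the place of the saddle point along the path, the transition state is late in both members.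

Where the step ends: the reaction energy in electronic energy between the separate, relaxed molecules of the two sides at ωB97M-V/def2-TZVP//B3LYP-D3(BJ)/def2-SVP in the gas phase for the 4-chlorophenyl member, 48.9 kcal/mol, is higher than that for the pentafluorophenyl member, 44.4 kcal/mol. A last pair of barriers: the barrier in electronic energy above the reactant at its lowest located minimum at B3LYP-D3(BJ)/def2-SVP in the gas phase for the 4-chlorophenyl member, 54.1 kcal/mol, is higher than that for the pentafluorophenyl member, 50.9 kcal/mol.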